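A: On seeing `CO[C@@H:6]1[C:3](=O)[CH:1]=[C:4]1C(=O)N(C)C>>CO/[CH:6]=[C:4](/C(=O)N(C)C)[CH:1]=[C:3]=O`, the forecaster reasoned that everything would hang on the rotation at C6. As drawn, from left to right, this step is an electrocyclic ring opening of a cyclobutenone to a vinylketene.

B: What stands where in the drawing?

A: C3 is the carbonyl carbon, C6 bears a hydrogen and a methoxy group, and C4 bears the dimethylamide group. C3-C6 breaks, C3-C1 rises to a double bond, C4-C6 rises to a double bond, and C1-C4 drops to a single bond.

B: What did the forecaster make of C6?

A: It reasoned that the methoxy group would have to rotate inward. The forecaster argued that an oxygen lone-pair donor should prefer to rotate outward. Forced inward it would interact repulsively with the developing pi system.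

B: And the price in energy?

A: The forecaster expected a penalty on top of the barrier of the parent cyclobutenone.

B: What of the dimethylamide group on C4?

A: The forecaster judged that it would lower the barrier slightly and would be unable to compensate for the inward methoxy group.

B: And the transition state?

A: The forecaster reasoned that the rotating termini would have to twist considerably before the ketene and diene gained their stabilization. It concluded that the transition state would sit roughly midway. The forecaster expected C3-C6 to stretch somewhat further than with an outward donor because the inward methoxy group should delay the opening.

B: Where does C3-C6 stand in the calculation?

A: The path runs from C3-C6 measuring 1.57 Å at the reactant end of the path to C3-C6 measuring 2.10 Å at the transition state. The forecast of 2.12 Å for C3-C6 was 0.02 Å too long, which counts as a hit.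

B: Is that point a true saddle, and what does the path look like?

A: The saddle point has a single imaginary frequency of 642i cm-1, and the path has a single stage.

B: What do the bonds look like at that point?

A: By bond order is meant the Wiberg bond order in the IAO basis, by charge the IAO charge, at B3LYP-D3(BJ)/def2-SVP. The calculation assigns a bond order of 0.41 for C3-C6 at the transition state and a bond order of 1.35 for C3-C1. Next to these stand a bond order of 1.26 for C4-C6 and a bond order of 1.37 for C1-C4. C3-C6 stands at 57% of its change in bond order. The blind forecast that the transition state would be central holds: the transition state is central.

B: And the charges at the two ends of the breaking bond?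

A: The calculation places 0.35 e on C3 at the reactant end of the path and 0.37 e on C3 at the transition state. At the other end it places 0.04 e on C6 at the reactant end of the path and 0.01 e on C6 at the transition state.

B: Now the energies. What is the convention?

A: Barriers are counted from the minimum at the reactant end of the path; unless something else is named they are given in electronic energy, in the gas phase, at ωB97M-V/def2-TZVP//B3LYP-D3(BJ)/def2-SVP. The step comes with a reaction energy in electronic energy between the minima at the two ends of the path at ωB97M-V/def2-TZVP//B3LYP-D3(BJ)/def2-SVP in the gas phase that comes to -6.1 kcal/mol.

B: And the climb itself?

A: The calculation gives a barrier in electronic energy above the minimum at the reactant end of the path at ωB97M-V/def2-TZVP//B3LYP-D3(BJ)/def2-SVP in the gas phase that comes to 36.4 kcal/mol. The blind forecast of 34.0 kcal/mol for the barrier in electronic energy above the minimum at the reactant end of the path at ωB97M-V/def2-TZVP//B3LYP-D3(BJ)/def2-SVP in the gas phase was 2.4 kcal/mol too low.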